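`NC(=O)[C:4](=O)[C:1](=[O:6])[NH:7]N`

In both reactions the core is the same. A carbonyl carbon, C1 with its oxygen O6, stands between two atoms: N7, which carries a hydrogen and an amino group, and a second carbonyl carbon, C4. In the same step C1 and O6 leave as carbon monoxide, C1-C4 breaks, N7-C1 breaks and N7-C4 forms. At the transition state three of the four reacting atoms form a ring, and a bond that changes lies outside it.

One group differs. The carbamoyl member, `N[NH:7][C:1](=[O:6])[C:4](=O)C(N)=O`, has a carbamoyl group bound to C4 through its carbon. The aminooxy member, `N[NH:7][C:1](=[O:6])[C:4](=O)ON`, has an aminooxy group bound to C4 through its oxygen. The group stands directly on C4, the atom at which N7-C4 forms and C1-C4 breaks. What does this exchange do to the barrier? And what happens to the bonds and charges around C4?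

The barrier comes first. For the energies, the level is ωB97M-V/def2-TZVP//B3LYP-D3(BJ)/def2-SVP in the gas phase and the energies are given in electronic energy, unless something else is named; a barrier is counted from the minimum at the reactant end of the path. In the calculation, from the carbamoyl member to the aminooxy member the barrier in electronic energy above the minimum at the reactant end of the path at ωB97M-V/def2-TZVP//B3LYP-D3(BJ)/def2-SVP in the gas phase goes up by 8.0 kcal/mol, from 53.3 kcal/mol to 61.3 kcal/mol.

Now the transition states. For these structures, by bond order is meant the Wiberg bond order in the IAO basis, by charge the IAO charge, at B3LYP-D3(BJ)/def2-SVP. The bond to ask about at the carbon bearing the group is the new one, N7-C4. In the optimised structures, N7-C4 at the transition state of the aminooxy member, 1.64 Å, is longer than that bond at the transition state of the carbamoyl member, 1.60 Å.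

What of the two bonds that break at C1? Here the two members are about the same in the C1-C4 distance, the N7-C1 distance and the charge on C1, all at the transition state. Each structure has its own three distances: the carbamoyl member shows 1.60 Å for N7-C4 and 1.57 Å for C1-C4 and 1.85 Å for N7-C1 at the transition state of the carbamoyl member, and the aminooxy member shows 1.64 Å for N7-C4 and 1.55 Å for C1-C4 and 1.82 Å for N7-C1 at the transition state of the aminooxy member.

How far has each bond come within one member? The calculation answers for the carbamoyl member: at the transition state of the carbamoyl member, C1-C4 is less advanced than N7-C4, and N7-C1 is further along than C1-C4 at the transition state of the carbamoyl member. The aminooxy member comes next: at the transition state of the aminooxy member, C1-C4 is less advanced than N7-C4, and at the transition state of the aminooxy member, N7-C1 is further along than C1-C4.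

Where on the path does each saddle point stand? Computed for the pair, the transition state is central in both members.

What charge sits on the two atoms that become joined? At C4, the charge on C4 at the transition state of the aminooxy member, 0.50 e, is more positive than that at the transition state of the carbamoyl member, 0.29 e. At N7, the charge on N7 at the transition state of the aminooxy member, -0.28 e, is more negative than that at the transition state of the carbamoyl member, -0.24 e.

Where does the step end, once carbon monoxide has gone? For the two ends of the path, the reaction energy in electronic energy between the minima at the two ends of the path at ωB97M-V/def2-TZVP//B3LYP-D3(BJ)/def2-SVP in the gas phase for the carbamoyl member, -7.3 kcal/mol, is lower than that for the aminooxy member, -1.9 kcal/mol.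

The method used for the geometries supplies one barrier for each member as well. The carbamoyl member has a barrier for the carbamoyl member of 55.1 kcal/mol in electronic energy above the minimum at the reactant end of the path at B3LYP-D3(BJ)/def2-SVP in the gas phase. The aminooxy member has a barrier for the aminooxy member of 62.5 kcal/mol in electronic energy above the minimum at the reactant end of the path at B3LYP-D3(BJ)/def2-SVP in the gas phase.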